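The 4-(methoxycarbonyl)phenyl member: `COC(=O)c1ccc([CH2:3][CH2:9][O:4][CH:1]=[O:2])cc1>>COC(=O)c1ccc([CH:3]=[CH2:9])cc1.[O:4]=[CH:1][OH:2]`. The pentafluoroethyl member: `FC(F)(F)C(F)(F)[CH2:3][CH2:9][O:4][CH:1]=[O:2]>>[OH:2][CH:1]=[O:4].FC(F)(F)C(F)(F)[CH:3]=[CH2:9]`.

The pair shown is made of two reactions of a single class: from left to right as drawn, an ester pyrolysis (syn elimination of an acid from a carboxylic or carbonic ester) each time.

One group is exchanged between the two members: the 4-(methoxycarbonyl)phenyl member carries a 4-(methoxycarbonyl)phenyl ring on C3, and the pentafluoroethyl member carries a pentafluoroethyl chain on the same atom. The left-hand side of each member is a single molecule, a formate ester: C1 is double-bonded to O2 and single-bonded to O4, O4 is bonded to C9, C9 to C3, and C3 carries H3 beside the varied group. The right-hand side of each member is two molecules: formic acid, which contains C1, O2, O4 and H3, and an alkene, which contains C3, C9 and the varied group.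

The right-hand side has the new H3-O2 bond, and the H3-C3 and C9-O4 bonds of the left-hand side are gone. C3-C9 rises to a double bond, O4-C1 rises to a double bond, and C1-O2 drops to a single bond.

On both sides the varied group stands directly on C3, an atom whose bonds change, and C9 is its neighbour one atom along. The group's point of attachment is a ring carbon in the 4-(methoxycarbonyl)phenyl member, with the methoxycarbonyl group para to that carbon. In the pentafluoroethyl member it is a carbon bearing two fluorines, with a trifluoromethyl end beyond it.

Either member's reaction energy is a difference between the separate, relaxed molecules of the two sides: right-hand side less left-hand side; at neither level is a structure relaxed again: reactants and products stand as optimised at B3LYP-D3(BJ)/def2-SVP; which member has the lower, that is the more negative, reaction energy is said only for differences above 1.0 kcal/mol; only the level changes; the reaction energies stay electronic and in the gas phase. At M06-2X/def2-TZVP the 4-(methoxycarbonyl)phenyl member shows a reaction energy of 16.3 kcal/mol, the pentafluoroethyl member one of 19.9 kcal/mol: a difference of 3.6 kcal/mol, and the 4-(methoxycarbonyl)phenyl member lies lower. For the reaction energy at ωB97M-V/def2-TZVP the calculation returns 16.2 kcal/mol for the 4-(methoxycarbonyl)phenyl member and 19.1 kcal/mol for the pentafluoroethyl member; the difference comes to 2.9 kcal/mol, and the lower value belongs to the 4-(methoxycarbonyl)phenyl member. The difference, the pentafluoroethyl member's reaction energy less the 4-(methoxycarbonyl)phenyl member's, is what a formal exchange would cost or give: the pentafluoroethyl member's reaction forwards together with the 4-(methoxycarbonyl)phenyl member's backwards. The 4-(methoxycarbonyl)phenyl member's reaction energy shifts by -0.1 kcal/mol between M06-2X/def2-TZVP and ωB97M-V/def2-TZVP; the pentafluoroethyl member's shifts by -0.8 kcal/mol; that takes the difference from +3.6 kcal/mol to +2.9 kcal/mol: a change of 0.7 kcal/mol. The count for this class covers 153 pairs built from 163 reactions: 0.2 kcal/mol is the median size of a difference's change, 0.3 kcal/mol that of a reaction energy's shift; in eight pairs out of ten the change is 0.6 kcal/mol or less; a lower member is named at M06-2X/def2-TZVP in 79 pairs; at ωB97M-V/def2-TZVP that member stays lower in 71, gives way in none, and the call is too close in 8; this pair is part of that count. On a further pair from this class, the difference at ωB97M-V/def2-TZVP can be put equal to the one at M06-2X/def2-TZVP, a rule that is off by 0.6 kcal/mol or less eight times out of ten; in 71 of the 79 ranked pairs the lower member stays the same; for a single reaction energy the median shift is 0.3 kcal/mol, above the difference's 0.2 kcal/mol yet under two times that; the accuracy of either level is not what these counts test. This pair's own difference changes by 0.7 kcal/mol between the two settings, outside the rule's 0.6 kcal/mol; at M06-2X/def2-TZVP as at ωB97M-V/def2-TZVP, the lower reaction energy belongs to the 4-(methoxycarbonyl)phenyl member.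

How often such an estimate holds was counted on some computed cases of the class; for further cases it may hold less often.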